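Which bonds have to be made, and which broken? Take the labelled step and read them off: `CC[C@@:1]1(c2ncco2)[CH2:6][C:9](=O)[O:7]1>>CC[C:1](c1ncco1)=[O:7].O=[C:9]=[CH2:6]`. Two bonds break, C6-C1 and O7-C9. These two share no atom. No bond forms between atoms that were apart in the reactant. Instead, C6-C9 rises to a double bond and C1-O7 rises to a double bond. So one molecule goes in and two come out: the reactant `CC[C@@]1(c2ncco2)CC(=O)O1` gives the ketone `CCC(=O)c1ncco1` and the ketene `C=C=O`.

The step drawn here, read from left to right, is a [2+2] cycloreversion of a beta-lactone to a ketene and a carbonyl compound.

Now walk round the reactant with me. Its lactone ring has four atoms: C1, C6, C9 and O7. You meet them in that order, and O7 closes the ring back onto C1.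

What does C1 carry? Beyond its two ring bonds, to C6 and O7, it holds an ethyl group and an oxazole ring, and it has no hydrogen. The oxazole is joined to C1 through the ring carbon that lies between its nitrogen and its oxygen, so both of those heteroatoms stand close to C1. C1 is also drawn as a stereocentre with a defined configuration.

And C6? It is a plain methylene with two hydrogens and no other group, bonded to C1 and C9. C9 is the carbonyl carbon of the lactone: it holds its own exocyclic oxygen, which is no member of the ring, and it is bonded to C6 and O7. O7 is the ring oxygen, bonded to C1 and C9.

Where does each atom end up? Follow the labels across the arrow. C1 and O7 leave as the carbonyl unit of the ketone, and the ethyl group and the oxazole ring stay on C1. In the ketone, C1 is a carbonyl carbon and is no longer a stereocentre. C6 and C9 leave as the ketene: C6 is its methylene end, and C9 is its central carbon, which keeps the exocyclic oxygen.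

How far a bond has come means the share that it has made of its change in Wiberg bond order between the path's two ends; energies are electronic, at B3LYP-D3(BJ)/def2-SVP, in the gas phase, counted from the minimum at the reactant end of the path. The barrier comes to 48.3 kcal/mol, the reaction energy to +18.4 kcal/mol. At the saddle point C6-C1 measures 2.40 Å (bond order 0.29) and O7-C9 measures 1.62 Å (bond order 0.60). At the saddle point the two breaking bonds have come 56% of their way on the mean; its class, 143 steps computed alike, has a median of 62%, with eight of ten from 55% to 68%: this step lies at the lower edge of that span, within a point of its end. Cut in two at their median reaction energy, +25.4 kcal/mol, these steps part so: the less uphill half has its saddle points at a median of 57%, the other half at 65%: in this class the bonds have come less far at the saddle points of the less uphill steps; this step is of the less uphill half. Beside two other classes computed alike, from the most downhill on, each with its median reaction energy and the median of how far the bonds have come at its saddle points: 118 steps of the kind a 1,3-dipolar cycloaddition of a nitrile oxide to an alkyne: -76.2 kcal/mol, 18%; 614 steps of the kind a hetero-Diels-Alder reaction of a diene with a heterodienophile: -15.4 kcal/mol, 43%; this step's own class, 143 steps: +25.4 kcal/mol, 62%. On a next step of this step's class allow for 7 points to either side of the class's median: eight of ten or more of its steps lie within that; less far the less uphill that next step is. With the geometries unchanged, a better level, ωB97M-V/def2-TZVP, gives this step a barrier of 56.4 kcal/mol and a reaction energy of +22.8 kcal/mol. At ωB97M-V/def2-TZVP the median reaction energy for this step's class would be about +28 kcal/mol in place of +25.4 kcal/mol.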